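`O=C(C[C:9](CC(=O)C(F)(F)F)=[O+:5][O-:1])C(F)(F)F.CC[OH:7]`

The carbon C9 of the carbonyl oxide carries two identical side chains, each a methylene group joined to a ketone carbonyl that bears a trifluoromethyl group. C9 is doubly bonded to O5, which holds a formal positive charge, and O5 is singly bonded to the terminal oxygen O1, which holds a formal negative charge. The second partner is an alcohol with an ethyl group on O7, and H7 is the hydrogen on that oxygen. In the drawing, the labels sit on C9, O5, O1 and O7 alone, and both ketone carbonyls and both trifluoromethyl groups stand unchanged on the two sides. The reaction as drawn is `O=C(C[C:9](CC(=O)C(F)(F)F)=[O+:5][O-:1])C(F)(F)F.CC[OH:7]>>CC[O:7][C:9](CC(=O)C(F)(F)F)(CC(=O)C(F)(F)F)[O:5][OH:1]`. The step drawn here, read from left to right, is an addition of the O-H bond of a single water or alcohol molecule across a carbonyl oxide, computed in the gas phase.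

Reading the two sides against each other, C9 ends up with four single bonds: to the two methylene carbons, to O5 and to O7. O7 begins with bonds to its ethyl carbon and to H7, and ends with bonds to that ethyl carbon and to C9. O1 begins bonded to O5 alone and ends up carrying H7 as well, and the drawn product has no formal charges. Two bonds form, C9-O7 and O1-H7, and one breaks, O7-H7. C9-O5 drops to a single bond.

Two conventions apply to everything that comes next. Throughout, the bond orders are of Wiberg's kind, in the IAO basis and the charges are IAO charges. Likewise, unless the sentence names something else, read every energy as electronic energy at B3LYP-D3(BJ)/def2-SVP in the gas phase and every barrier as measured from the complex of the two partners.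

The atoms to read along the path are C9, O7, H7 and O1. In the calculation, 1% into the stretch of the path in which the bonds change, the electronic energy at B3LYP-D3(BJ)/def2-SVP in the gas phase stands at 12.0 kcal/mol above the complex of the two partners; C9-O7 is 2.26 Å long (bond order 0.14), O1-H7 is 1.93 Å long (0.08), O7-H7 is 0.99 Å long (0.78).

Where does the transition state lie? 38% of the stretch of the path in which the bonds change lies before the transition state.

How high does it stand? The climb comes out as a 14.1 kcal/mol barrier above the complex of the two partners, in electronic energy at B3LYP-D3(BJ)/def2-SVP in the gas phase. The second figure for the same climb is an 11.8 kcal/mol barrier above the complex of the two partners, in electronic energy at ωB97M-V/def2-TZVP//B3LYP-D3(BJ)/def2-SVP in the gas phase.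

How far have the forming and breaking bonds moved at that saddle point? At the transition state the three forming and breaking bonds stand, on average, at 25% of their change in bond order; under 40% counts as early and over 60% as late, so it is early; the per cent of the stretch measures something else, the place on the way. The path runs in one stage.

Then look again at C9, O7, H7 and O1. On the computed path, 97% into the stretch of the path in which the bonds change, the electronic energy at B3LYP-D3(BJ)/def2-SVP in the gas phase stands at 17.4 kcal/mol below the complex of the two partners; C9-O7 is 1.43 Å long (bond order 0.95), O1-H7 is 0.98 Å long (0.79), O7-H7 is 1.83 Å long (0.07).

From the point at 97% of that stretch the energy has 4.7 kcal/mol yet to fall to the minimum at the product end of the path. The step has a -22.1 kcal/mol reaction energy between the minima at the two ends of the path, in electronic energy at B3LYP-D3(BJ)/def2-SVP in the gas phase.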